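`CC[C@@H]1[C@@H](C(=O)OC)[C@H:8]2[N:4]=[N:9][C@@H:2]1[CH:5]=[N:6]2`

Let me look at the drawing. Two bridgehead carbons, C2 and C8, each carry one hydrogen. N4 stands on C8 and N9 stands on C2, and a double bond joins these two nitrogens. A second bridge runs from C2 through C5 to N6 and on to C8, with a double bond between C5 and N6. The third bridge is two saturated carbons: the one bonded to C8 carries the ester group, and the one bonded to C2 carries the ethyl group.

The step as drawn is `CC[C@@H]1[C@@H](C(=O)OC)[C@H:8]2[N:4]=[N:9][C@@H:2]1[CH:5]=[N:6]2>>CC[C@@H]1[C@@H](C(=O)OC)[CH:8]=[N:6][CH:5]=[CH:2]1.[N:9]#[N:4]`. As drawn, from left to right, this step is a retro-Diels-Alder loss of dinitrogen from the bicyclic adduct of an azine and an alkene.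

Now I read the bonds. C2-N9 breaks. N4-C8 breaks. N9-N4 becomes the triple bond of dinitrogen. C2-C5 rises to a double bond. C8-N6 rises to a double bond. N6-C5 drops to a single bond. What stays behind is a six-membered ring with one nitrogen in it, `CC[C@H]1C=CN=C[C@@H]1C(=O)OC`, and the carbons bearing the ester and ethyl groups remain saturated.

I have one saddle point to ask about. It and the minima on both sides were optimised at B3LYP-D3(BJ)/def2-SVP in the gas phase. Every other level here is a single point on those geometries. Two questions are open. How high is the barrier? How far does the number differ from level to level?

What follows is electronic energy at B3LYP-D3(BJ)/def2-SVP in the gas phase wherever nothing else is named, with each barrier counted from the reactant at its lowest located minimum.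

Shifts come first. I take the dispersion term on its own: at B3LYP-D3(BJ)/def2-SVP, in electronic energy, the D3(BJ) dispersion term moves the barrier, counted from the reactant at its lowest located minimum, by 0.2 kcal/mol, which counts as about the same. I stay with the same basis set for one more name. With B3LYP-D3(BJ)/def2-SVP as the reference, PBE0-D3(BJ)/def2-SVP//B3LYP-D3(BJ)/def2-SVP gives a barrier, counted from the reactant at its lowest located minimum, that is 3.7 kcal/mol higher, in electronic energy in the gas phase. Then I turn to the two levels with the other basis set. With B3LYP-D3(BJ)/def2-SVP as the reference, M06-2X/def2-TZVP//B3LYP-D3(BJ)/def2-SVP gives a barrier, counted from the reactant at its lowest located minimum, that is 1.9 kcal/mol higher, in electronic energy in the gas phase. With B3LYP-D3(BJ)/def2-SVP as the reference, ωB97X-D/def2-TZVP//B3LYP-D3(BJ)/def2-SVP gives a barrier, counted from the reactant at its lowest located minimum, that is 3.7 kcal/mol higher, in electronic energy in the gas phase.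

Now the barriers themselves, in the same order. I begin with a barrier of 7.7 kcal/mol at B3LYP-D3(BJ)/def2-SVP in the gas phase, in electronic energy, above the reactant at its lowest located minimum. Next stands a barrier of 7.5 kcal/mol at B3LYP/def2-SVP//B3LYP-D3(BJ)/def2-SVP in the gas phase, in electronic energy, above the reactant at its lowest located minimum. Then comes a barrier of 11.4 kcal/mol at PBE0-D3(BJ)/def2-SVP//B3LYP-D3(BJ)/def2-SVP in the gas phase, in electronic energy, above the reactant at its lowest located minimum. I write down a barrier of 9.6 kcal/mol at M06-2X/def2-TZVP//B3LYP-D3(BJ)/def2-SVP in the gas phase, in electronic energy, above the reactant at its lowest located minimum. The list closes with a barrier of 11.4 kcal/mol at ωB97X-D/def2-TZVP//B3LYP-D3(BJ)/def2-SVP in the gas phase, in electronic energy, above the reactant at its lowest located minimum.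

One question remains. What is the energy of the whole step, from the reactant to the ring and dinitrogen as separate molecules? I keep the order of levels. I begin with a -28.9 kcal/mol reaction energy at B3LYP-D3(BJ)/def2-SVP in the gas phase, in electronic energy, between the separate, relaxed molecules of the two sides. Next stands a -33.7 kcal/mol reaction energy at B3LYP/def2-SVP//B3LYP-D3(BJ)/def2-SVP in the gas phase, in electronic energy, between the separate, relaxed molecules of the two sides. Then comes a -20.7 kcal/mol reaction energy at PBE0-D3(BJ)/def2-SVP//B3LYP-D3(BJ)/def2-SVP in the gas phase, in electronic energy, between the separate, relaxed molecules of the two sides. I write down a -34.1 kcal/mol reaction energy at M06-2X/def2-TZVP//B3LYP-D3(BJ)/def2-SVP in the gas phase, in electronic energy, between the separate, relaxed molecules of the two sides. The list closes with a -32.4 kcal/mol reaction energy at ωB97X-D/def2-TZVP//B3LYP-D3(BJ)/def2-SVP in the gas phase, in electronic energy, between the separate, relaxed molecules of the two sides.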